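Looking at `C[Se@@:1]([CH2:7][C:2](c1cccc(F)c1)=[CH2:9])=[O:6]>>C[Se:1][O:6][CH2:9][C:2](c1cccc(F)c1)=[CH2:7]`, how high is the barrier, and what does the transition state look like?

Good question, and let us take it in the order a chemist at a blackboard would. At first sight of these structures the forecaster pictured one cyclic shift through Se1, O6, C9, C2 and C7. It reasoned that O6 should be nucleophilic and should close onto C9 in concert with the loss of C7-Se1.

As drawn, from left to right, this step is a [2,3]-sigmatropic rearrangement of an allylic sulfoxide or selenoxide (the Mislow-Evans type).

Now read the drawing with me. Selenium carries a methyl group, the oxygen O6 and the methylene carbon C7. C7 is joined to C2, and C2 carries the fluorophenyl ring and a double bond to the terminal carbon C9. In the product, O6 sits on C9 and selenium keeps its methyl group and O6. Thus C9-O6 forms and C7-Se1 breaks, while C2-C7 rises to a double bond. C9-C2 drops to a single bond, and Se1-O6 drops to a single bond as well.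

What did the forecaster make of the groups? It judged the methyl group a spectator. It expected little effect from the fluorophenyl ring on the central carbon C2. The forecaster thought the carbon-selenium bond long and weak. It reasoned that the product should be the more stable end of the step. The forecaster concluded that such a step should have an early transition state, with C7-Se1 stretched only modestly and C9-O6 still fairly long. It expected the shift to go very readily.

Now we can turn to the calculation. The setting, unless another is named: electronic energy, ωB97M-V/def2-TZVP//B3LYP-D3(BJ)/def2-SVP, the gas phase, with a barrier measured from the minimum at the reactant end of the path.

Start with the two ends of the path, where the computed step has a -15.2 kcal/mol reaction energy between the minima at the two ends of the path, in electronic energy at ωB97M-V/def2-TZVP//B3LYP-D3(BJ)/def2-SVP in the gas phase. Between them lies the climb, and the calculation gives a barrier of 15.4 kcal/mol above the minimum at the reactant end of the path, in electronic energy at ωB97M-V/def2-TZVP//B3LYP-D3(BJ)/def2-SVP in the gas phase. The blind forecast of 12.0 kcal/mol for the barrier in electronic energy above the minimum at the reactant end of the path at ωB97M-V/def2-TZVP//B3LYP-D3(BJ)/def2-SVP in the gas phase proved 3.4 kcal/mol too low.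

Next, look at the bond that breaks. The optimised reactant has a C7-Se1 distance of 2.04 Å at the reactant end of the path, and the saddle point has a C7-Se1 distance of 2.47 Å at the transition state. The forecast of 2.35 Å for C7-Se1 proved 0.12 Å too short, which counts as a hit.

Then take the new bond. The product has a C9-O6 distance of 1.43 Å at the product end of the path, and the saddle point has a C9-O6 distance of 2.11 Å at the transition state. The forecast of 2.15 Å for C9-O6 proved 0.04 Å too long, which counts as a hit.

Now for the look of the transition state. The charges are IAO charges and the bond orders are of Wiberg's kind, in the IAO basis, at B3LYP-D3(BJ)/def2-SVP. The saddle point has C9-O6 with a bond order of 0.33 at the transition state and C7-Se1 with a bond order of 0.44. C9-O6 stands at 32% of its change in bond order, and C7-Se1 stands at 43% of its change in bond order. The carbon frame shows C2-C7 with a bond order of 1.36 and C9-C2 with a bond order of 1.47, and the selenium side shows Se1-O6 with a bond order of 1.17. Selenium itself shows a charge of 1.07 e on Se1 at the reactant end of the path and then a charge of 0.77 e on Se1 at the transition state. Its oxygen shows a charge of -0.86 e on O6 at the reactant end of the path and then a charge of -0.72 e on O6 at the transition state.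

Finally, put the whole path in view. Along the path the bonds change in one stage. The two forming and breaking bonds have made 38% of their change in bond order on average at the transition state. The blind forecast that the transition state would be early holds: the saddle point is early.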